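`C1C[C:6](C2OCCO2)([C:2](=[O:4])[N-:3][Cl:7])C1`

Student: How does the ring carbon get from the carbonyl carbon over to the nitrogen in this anion?

Tutor: Put sharply, your question is this: when C6 changes partners, where is the chlorine? Start from the drawn reaction, `C1C[C:6](C2OCCO2)([C:2](=[O:4])[N-:3][Cl:7])C1>>C1C[C:6](C2OCCO2)([N:3]=[C:2]=[O:4])C1.[Cl-:7]`. The step drawn here, read from left to right, is a Hofmann rearrangement of an N-haloamide anion to an isocyanate and a halide ion.

Read the left side carefully. The anion contains a four-membered carbon ring and a five-membered ring with two oxygens. C6 belongs to the carbon ring, and it carries the other ring and the carbonyl carbon C2. C2 has a double bond to O4 and a single bond to N3, and N3 bears the formal negative charge and Cl7. On the right, N3 sits on C6, and chloride stands alone.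

So C6-N3 forms, while C6-C2 and N3-Cl7 break. C2-N3 rises to a double bond. That raises three questions. Do these changes come in one passage? Which changes earlier, the loss of chlorine or the arrival of C6 at N3? Where does the negative charge go?

The path runs in one stage. At the start, the anion has C6-C2 measuring 1.54 Å at the reactant end of the path and N3-Cl7 measuring 1.82 Å. The optimised structure at the crossing point shows lengths of 2.13 Å for C6-N3 and 1.75 Å for C6-C2 and 2.42 Å for N3-Cl7 at the transition state.

To say how far each bond has come, we need a scale: charges are IAO charges and bond orders are Wiberg bond orders in the IAO basis. On that scale, C6-N3 has made 23% of its change in bond order at the transition state. Likewise, C6-C2 has made 39% of its change in bond order. For the chlorine, N3-Cl7 has made 64% of its change in bond order. Here, then, is the answer to your sharpened question: along the path N3-Cl7 changes before C6-N3. On average the three forming and breaking bonds stand at 42% of their change in bond order at the transition state, and the saddle point is central.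

Now the charge. The calculation places -0.53 e on N3 at the reactant end of the path and -0.33 e on N3 at the transition state. On the chlorine, it places -0.15 e on Cl7 at the reactant end of the path and -0.71 e on Cl7 at the transition state.

How high is the pass, and where does the path end? The level is B3LYP-D3(BJ)/ma-def2-SVP (with p functions on hydrogen) in a conductor-like polarizable continuum model of water, the energies are given in electronic energy and a barrier is counted from the minimum at the reactant end of the path, unless something else is named; the geometries were optimised in that medium too. The step has a barrier of 14.1 kcal/mol at B3LYP-D3(BJ)/ma-def2-SVP (with p functions on hydrogen) in a conductor-like polarizable continuum model of water, in electronic energy, above the minimum at the reactant end of the path. It ends with a -50.2 kcal/mol reaction energy at B3LYP-D3(BJ)/ma-def2-SVP (with p functions on hydrogen) in a conductor-like polarizable continuum model of water, in electronic energy, between the minima at the two ends of the path. With the geometries unchanged, a better level, ωB97M-V/def2-TZVP, gives this step a barrier of 21.3 kcal/mol and a reaction energy of -42.8 kcal/mol.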